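`C#[C:2][C:3](=O)O.C=[C:7]=[C:5](C)C`

Looking at the two drawings, the forecaster thought first of an insertion: it pictured the inner double bond of the allene sliding into the single bond that joins the alkyne carbon to the carboxyl carbon. The forecaster reasoned that an exchange of a sigma bond and a pi bond among so few atoms should be an unfavourable topology, and that the climb should therefore be one that the substituents could do nothing much about. It thought that the carboxyl group would help somewhat by accepting electron density from C7, and that the two methyl groups on C5 would support positive character there. The forecaster judged that the product should lie below the reactants, and it reasoned that such a driving force on an intrinsically unfavourable process should put the saddle point in the middle of the coordinate. As to the lengths, the forecaster expected the contact at the carboxyl carbon to be the tighter of the two new ones, since it pictured C5 as a tertiary centre and C2 as the less polarizable carbon.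

Let us put the names on the board before we go on: partner A is `C#[C:2][C:3](=O)O`, which bears C2 and C3, and partner B is `C=[C:7]=[C:5](C)C`, which bears C5 and C7. From the drawings we read what must happen. C5-C2 forms, C7-C3 forms, and C3-C2 breaks, so the carboxyl group ends up on the middle carbon of the former allene and the ethynyl group on the carbon with the two methyl groups. At the transition state the reacting atoms form a ring of four atoms.

We start with geometry, and with the bond to the ethynyl carbon. The optimised saddle point has C5-C2 measuring 2.24 Å at the transition state. The forecast of 2.25 Å for C5-C2 was 0.01 Å too long, which counts as a hit. Next we look at the carboxyl carbon, where we find C7-C3 measuring 1.56 Å. On this second distance, the forecast of 2.05 Å for C7-C3 was 0.49 Å too long. The bond that has to go is still there in the same structure, with C3-C2 measuring 1.68 Å.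

How far has each bond come? A word on definitions: by bond order is meant the Wiberg bond order in the IAO basis, by charge the IAO charge, at B3LYP-D3(BJ)/def2-SVP. On that scale C7-C3 stands at 86% of its change in bond order at the transition state, while C5-C2 stands at 22% of its change in bond order. For the breaking bond, C3-C2 stands at 29% of its change in bond order. Across the set, the three forming and breaking bonds have made 46% of their change in bond order on average. Where that places the saddle point on the coordinate: the blind forecast that the transition state would be central holds: this is a central transition state.

We also ask where the electrons go, and the calculation finds that partner B has given up 0.48 e of charge at the transition state. On the methyl-bearing carbon we see C5 with a charge of -0.01 e at the reactant end of the path and C5 with a charge of 0.26 e at the transition state.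

Now the height. For the convention, energies are given in electronic energy at ωB97M-V/def2-TZVP//B3LYP-D3(BJ)/def2-SVP in the gas phase, unless something else is named, and a barrier is counted from the separated molecules. Bending the two molecules into that ring costs an electronic distortion energy of partner A of 57.1 kcal/mol at B3LYP-D3(BJ)/def2-SVP in the gas phase. The allene side shows an electronic distortion energy of partner B of 36.9 kcal/mol at B3LYP-D3(BJ)/def2-SVP in the gas phase. Against these stands an electronic interaction energy of -36.7 kcal/mol between the two distorted partners at the transition state at B3LYP-D3(BJ)/def2-SVP in the gas phase. The climb itself comes out as a barrier of 60.2 kcal/mol in electronic energy above the separated molecules at ωB97M-V/def2-TZVP//B3LYP-D3(BJ)/def2-SVP in the gas phase. The blind forecast of 55.0 kcal/mol for the barrier in electronic energy above the separated molecules at ωB97M-V/def2-TZVP//B3LYP-D3(BJ)/def2-SVP in the gas phase was 5.2 kcal/mol too low.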